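`C[C@@H:3]1[CH:1]=[C:4](C(=O)C(F)(F)F)[CH2:9][N:2]=[N:8]1>>C/[CH:3]=[CH:1]\[C:4](C(=O)C(F)(F)F)=[CH2:9].[N:2]#[N:8]`

`C[C@H:3]1[CH:1]=[C:4](c2cccc(Cl)c2)[CH2:9][N:2]=[N:8]1>>C/[CH:3]=[CH:1]\[C:4](c1cccc(Cl)c1)=[CH2:9].[N:2]#[N:8]`

Each of the two reactions drawn here, read from left to right, is a retro-Diels-Alder loss of dinitrogen from a 3,6-dihydropyridazine to a diene.

The single change between the two structures is the group on C4: a trifluoroacetyl group in the trifluoroacetyl member, a 3-chlorophenyl group in the 3-chlorophenyl member. Each reactant is a six-membered ring of four carbons and two neighbouring nitrogens. Going round the ring, C3 carries a methyl group and is bonded to C1 and N8; C1 is joined by a double bond to C4; C4 is bonded to the methylene carbon C9; C9 is bonded to N2; and N2 is joined by a double bond to N8. The same bonds change in both members. C3-N8 and C9-N2 break, and N2-N8 becomes the triple bond of dinitrogen. In the carbon chain, C3-C1 rises to a double bond, C4-C9 rises to a double bond, and C1-C4 drops to a single bond. The varied group sits on C4, an atom in neither breaking bond: C4 is directly next to C9, a carbon of one breaking bond, and two bonds from C3, the carbon of the other. The products are dinitrogen and a diene that carries the varied group on C4 and the methyl group on C3.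

The geometries come from the gas phase for both media; the kind of energy and the level stay the same throughout: electronic energy, at B3LYP-D3(BJ)/def2-SVP; gaps of 1.0 kcal/mol or less are left uncalled; a barrier means, for both members, the height above the reactant at its lowest located minimum.

In the gas phase the calculation gives 12.0 kcal/mol for the trifluoroacetyl member and 13.9 kcal/mol for the 3-chlorophenyl member; the gap is 1.9 kcal/mol, and the lower barrier is the trifluoroacetyl member's.

In a conductor-like polarizable continuum model of acetonitrile the barrier is 14.0 kcal/mol for the trifluoroacetyl member and 16.2 kcal/mol for the 3-chlorophenyl member: the trifluoroacetyl member has the lower barrier, by 2.2 kcal/mol.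

Going from the gas phase to the conductor-like model of acetonitrile, the barrier of the trifluoroacetyl member moves by +2.0 kcal/mol, that of the 3-chlorophenyl member by +2.3 kcal/mol; taken as the 3-chlorophenyl member's barrier less the trifluoroacetyl member's, the gap is +1.9 kcal/mol in the gas phase and +2.2 kcal/mol in the conductor-like model of acetonitrile, a move of 0.3 kcal/mol.

Taking the counted pairs of the class together, 315 pairs of 253 reactions, 1.9 kcal/mol is the median size of a barrier's move and 0.4 kcal/mol that of a gap's; eight of ten gaps move by 0.8 kcal/mol or less; where the gap is called in the gas phase, in 144 pairs, the order holds in the conductor-like model of acetonitrile in 124, turns in 1 and is too close to call in 19; the count takes in this pair too.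

For a further pair of this class, the gap in the conductor-like model of acetonitrile is usually found within 0.8 kcal/mol of the gap in the gas phase; a barrier by itself moves by 1.9 kcal/mol in the median, at least twice as far as a gap (0.4 kcal/mol); what is counted is what the change of medium does to a pair's gap, not the error of the continuum model.

This pair's gap moves by 0.3 kcal/mol, within the allowance of 0.8 kcal/mol; the pair's order holds: the trifluoroacetyl member has the lower barrier in the gas phase and in the conductor-like model of acetonitrile.

How often such an estimate holds was counted on some computed cases of the class; for further cases it may hold less often.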